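Start with the structures in `C[C:1]1=[N+:5]([O-:4])CCC1.C[N:3]=[CH2:7]>>C[C@:1]12CCC[N:5]1[O:4][N:3](C)[CH2:7]2`. C1 carries a methyl group and shares a five-membered ring with N5; N5 bears the formal positive charge and O4 the formal negative one. In the other molecule, N3 carries a methyl group and C7 is a methylene end. Partner A is `C[C:1]1=[N+:5]([O-:4])CCC1`, which bears C1, O4 and N5, and partner B is `[CH2:7]=[N:3]C`, which bears N3 and C7.

As drawn, from left to right, this step is a 1,3-dipolar cycloaddition of a nitrone to an imine. This way round is computed here as a rival to the other one; whether partners of these two kinds take it in an experiment is not said here.

Two bonds form, C1-C7 and O4-N3. C1-N5 drops to a single bond, and C7-N3 drops to a single bond. None of this says how the saddle point looks, so the drawing leaves the questions open. How long are the two new contacts there? The saddle point shows 1.89 Å for C1-C7 and 2.12 Å for O4-N3 at the transition state. For scale, the product has a C1-C7 distance of 1.55 Å at the product end of the path and an O4-N3 distance of 1.48 Å.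

Lengths alone leave a sceptic wanting a second measure. Charges are IAO charges and bond orders are Wiberg bond orders in the IAO basis, at B3LYP-D3(BJ)/def2-SVP. Which of the two new bonds has come further? The optimised structure has a C1-C7 bond order of 0.57 at the transition state and an O4-N3 bond order of 0.36, and C1-C7 is further along than O4-N3 at the transition state. C1-C7 stands at 58% of its change in bond order at the transition state, and O4-N3 stands at 40% of its change in bond order. What remains of the two drawn double bonds at that point? The same structure has a C1-N5 bond order of 1.16 and a C7-N3 bond order of 1.42.

Where does this point lie between the two ends? On average the two forming bonds stand at 49% of their change in bond order, and this is a central transition state. How many stages does the path have? In the calculation, the path has a single stage.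

Which partner gives electrons? Partner A has given up 0.11 e of charge at the transition state, and partner B has taken up 0.11 e of charge at the transition state. Do the frontier orbitals point the same way? The gap from the HOMO of partner B to the LUMO of partner A at B3LYP-D3(BJ)/def2-SVP, 6.7 eV, is larger than the gap from the HOMO of partner A to the LUMO of partner B at B3LYP-D3(BJ)/def2-SVP, 5.2 eV.

Only now comes the question of height, and it needs a convention: what follows is electronic energy at B3LYP-D3(BJ)/def2-TZVP on geometries from B3LYP-D3(BJ)/def2-SVP in the gas phase wherever nothing else is named, with each barrier counted from the separated molecules. The calculation gives a barrier of 24.0 kcal/mol in electronic energy above the separated molecules at B3LYP-D3(BJ)/def2-TZVP//B3LYP-D3(BJ)/def2-SVP in the gas phase.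

What does bending each partner into shape cost? The electronic distortion energy of partner A at B3LYP-D3(BJ)/def2-SVP in the gas phase, 26.5 kcal/mol, is larger than that of partner B, 14.4 kcal/mol. The smaller basis set gives the full balance: the 26.5 kcal/mol of electronic energy to distort partner A, the 14.4 kcal/mol of electronic energy to distort partner B and the electronic interaction energy of -22.7 kcal/mol between them add up to the barrier of 18.2 kcal/mol in electronic energy above the separated molecules at B3LYP-D3(BJ)/def2-SVP in the gas phase.

One thing remains to be known: where does the step end? It ends with a reaction energy in electronic energy between the separate, relaxed molecules of the two sides at B3LYP-D3(BJ)/def2-TZVP//B3LYP-D3(BJ)/def2-SVP in the gas phase that comes to 11.0 kcal/mol. B3LYP-D3(BJ)/def2-TZVP puts this step's reaction energy too high: on the same geometries ωB97M-V/def2-TZVP gives -0.1 kcal/mol. ωB97M-V/def2-TZVP also gives this step a barrier of 23.7 kcal/mol, though there it is not clearly the better level.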